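`O=[N+]([O-])c1ccc(C[C:2]#[CH:1])cc1.Cl[B:9](Cl)[Cl:5]`

The bonds C1-B9, C2-Cl5 and B9-Cl5 are the ones in question in this step: `O=[N+]([O-])c1ccc(C[C:2]#[CH:1])cc1.Cl[B:9](Cl)[Cl:5]>>O=[N+]([O-])c1ccc(C/[C:2](=[CH:1]/[B:9](Cl)Cl)[Cl:5])cc1`

As drawn, from left to right, this step is a haloboration of an alkyne, boron and the halogen adding to one side over four centres.

What stands on the left? Two separate molecules. One has a benzene ring bearing a nitro group and, at the opposite ring position, a methylene group. That methylene carbon is bonded to C2, and a triple bond joins C2 to C1, the end of the chain, which carries the one hydrogen of the alkyne. The other molecule is boron trichloride, in which B9 holds three chlorine atoms, and Cl5 is the one of them that reacts.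

What stands on the right? One molecule, an alkene bearing a dichloroboryl group on C1 and a chlorine atom on C2.

Which bonds are new? C1-B9 forms at the end of the chain, and C2-Cl5 forms at the inner alkyne carbon, the one next to the methylene group.

Which bond is gone? B9-Cl5 breaks, and Cl5 ends up on carbon. B9 has three neighbours on either side of the arrow, with C1 in the place of Cl5.

What becomes of the link between the two carbons? C1-C2 is a triple bond on the left and a double bond on the right, and each of these two carbons has three neighbours in the product.

Where do the new groups stand? As drawn, B9 and Cl5 lie on the same side of the C1-C2 double bond.

The level is B3LYP-D3(BJ)/def2-SVP in the gas phase, for geometries and harmonic frequencies too; each reaction energy is the difference between the separate, relaxed molecules of the two sides: what the product side has, less what the reactant side has; in this class two molecules become one; free energies are for ideal gases at 298.15 K, each species at 1 atm; the entropy term of a correction is minus that temperature times the change of entropy, so a loss of entropy gives it a plus sign.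

This step's reaction energy: -23.7 kcal/mol in electronic energy, -10.3 kcal/mol in free energy; the correction is +13.4 kcal/mol.

By itself the entropy term is +10.8 kcal/mol: of two molecules' translation and rotation only one molecule's is left in the product; zero-point energy and thermal enthalpy make up the other +2.6 kcal/mol of the correction.

Whatever the class, over 30,148 computed steps in which two molecules become one, the largest with 28 non-hydrogen atoms, the median of the corrections is +18.1 kcal/mol and four in five fall between +16.0 kcal/mol and +19.8 kcal/mol; for a step whose class is not counted, that gives the rule by the count of molecules: electronic reaction energy plus 18.1 kcal/mol, margin 2.1 kcal/mol. The margin is too narrow for some kinds of joining, though, whose correction is only about 15 kcal/mol.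

+13.9 kcal/mol is the median correction of 87 counted steps of this one class; four in five of them lie from +12.8 kcal/mol to +15.1 kcal/mol; the step told here stands inside that range.

Knowing the class sharpens the estimate: add 13.9 kcal/mol to the electronic reaction energy of a further step to reach the one in free energy, margin 1.2 kcal/mol, and at least four in five of the counted corrections lie that near the median; it is the correction's spread that the margin measures: how accurate the reaction energy is at this level is another matter.

This step by the count of molecules: -5.6 kcal/mol, against -10.3 kcal/mol from the calculation, a gap of 4.7 kcal/mol, outside the count's margin of 2.1 kcal/mol.

The class's rule, worked likewise: -23.7 kcal/mol plus 13.9 kcal/mol gives -9.8 kcal/mol, and that lies 0.5 kcal/mol from the computed -10.3 kcal/mol, inside the class's margin of 1.2 kcal/mol; here the class's rule comes nearer.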